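`COC(=O)[c:5]1[n:9][n:4][cH:11][n:8][n:1]1.CC[C:6]#[C:2]C`

Look for the bonds that have to be made, C5-C2 and C11-C6, in the reaction as drawn: `COC(=O)[c:5]1[n:9][n:4][cH:11][n:8][n:1]1.CC[C:6]#[C:2]C>>CC[C:6]1=[C:2](C)[C@@:5]2(C(=O)OC)[N:9]=[N:4][C@@H:11]1[N:8]=[N:1]2`. As drawn, from left to right, this step is a Diels-Alder reaction of an azine with an alkyne.

What are the two molecules on the left? One is a six-membered ring of four nitrogen atoms and two carbon atoms, running round as C5, N9, N4, C11, N8, N1. The other is an open chain of five carbon atoms with a triple bond between C6 and C2. What sits at the reacting atoms? C5 carries a methyl ester group and C11 a hydrogen, while C6 carries an ethyl group and C2 a methyl group. You can pair them off from the labels: the ester-bearing C5 bonds to the methyl-bearing C2, and the hydrogen-bearing C11 bonds to the ethyl-bearing C6.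

And on the right? You have one molecule, `CC[C:6]1=[C:2](C)[C@:5]2(C(=O)OC)[N:1]=[N:8][C@H:11]1[N:4]=[N:9]2`, in which C5 and C11 are bridgeheads, linked by three bridges of two atoms each: N9 and N4, N1 and N8, C2 and C6. Which bonds are gone? None is drawn as breaking, and you read the other changes as changes of bond order. C5-N9, C5-N1, N4-C11 and N8-C11 each drop to a single bond. N9-N4 and N1-N8 each rise to a double bond. C2-C6 drops to a double bond.

A single level serves throughout, B3LYP-D3(BJ)/def2-SVP in the gas phase, for geometries and harmonic frequencies too; in this class two molecules become one; a reaction energy here is the product side's energy less the reactant side's, taken between the separate, relaxed molecules of the two sides. In electronic energy the reaction energy is -40.4 kcal/mol, with zero-point energy -37.2 kcal/mol: this step's correction comes to +3.2 kcal/mol. Joining two molecules into one turns part of their free motion into vibrations; each vibration holds zero-point energy even at absolute zero, and the product side carries more of that energy: the surplus is the correction. For the 30,156 computed steps of whatever class in which two molecules become one, the largest with 28 non-hydrogen atoms, the corrections have +4.5 kcal/mol as their median, and four in five of them lie from +3.4 kcal/mol to +5.6 kcal/mol; a step of an unknown class can go by the rule by the count of molecules: add 4.5 kcal/mol to its electronic reaction energy, with a margin of 1.1 kcal/mol. That margin comes from the classes counted, most of them cycloadditions, and holds less often outside them. Narrowed to this class (182 counted steps) the median correction is +3.5 kcal/mol and four in five fall between +3.0 kcal/mol and +3.9 kcal/mol; this step's own correction lies inside that range. The reaction energy with zero-point energy of a further step of this class is estimated as its electronic reaction energy plus 3.5 kcal/mol, the margin being 0.5 kcal/mol, and at least four in five of the counted corrections lie that near the median; both margins are on the correction between the two kinds of energy, neither on the level's own error. Here the rule by the count of molecules yields -35.9 kcal/mol and the calculation -37.2 kcal/mol: a gap of 1.3 kcal/mol, outside that rule's margin of 1.1 kcal/mol. With the class's median instead, -40.4 kcal/mol plus 3.5 kcal/mol makes -36.9 kcal/mol, 0.3 kcal/mol away from the computed -37.2 kcal/mol, inside the class's margin of 0.5 kcal/mol; the nearer estimate is the class's.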